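Which groups sit at the atoms that react? The step as drawn is `Fc1cc(F)cc([C:1]([CH:4]=[C:6]=[O:9])=[O:8])c1.C[C:3]#[C:2]C>>C[c:3]1[o:8][c:1](-c2cc(F)cc(F)c2)[cH:4][c:6](=[O:9])[c:2]1C`.

As drawn, from left to right, this step is a [4+2] cycloaddition of an alpha-oxoketene with an alkyne to a 4H-pyran-4-one.

What is the molecule with the two oxygens? In `[O:9]=[C:6]=[CH:4][C:1](=[O:8])c1cc(F)cc(F)c1`, a ketene unit, ending in C6 and O9, is joined to a ketone carbonyl, C1 and O8, through C4, a carbon with a single hydrogen. The group on C1 is a phenyl ring with two fluorine atoms, both meta to C1.

What is its partner? The molecule `C[C:3]#[C:2]C` is a symmetric alkyne: a triple bond joins C3 and C2, and each of these two carbons bears a methyl group. Its two ends carry the same group.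

What stands on the product side? One molecule, `Cc1oc(-c2cc(F)cc(F)c2)cc(=O)c1C`, stands there alone. It holds a six-membered ring of five carbons and one oxygen, with a carbonyl group on the ring.

Which bonds are new? There are two. O8-C3 forms, from the ketone oxygen to one alkyne carbon, and C6-C2 forms, from the ketene carbon to the other alkyne carbon. The ring closes through this pair of bonds.

Which bonds are gone? No pair of atoms bonded on the reactant side comes apart on the product side. The drawing changes in bond multiplicity: O8-C1 drops to a single bond, C4-C6 drops to a single bond, C1-C4 rises to a double bond, and the triple bond C3-C2 becomes a double bond.

Each reaction energy is the difference between the separate, relaxed molecules of the two sides: what the product side has, less what the reactant side has; the geometries, the harmonic frequencies and the energies all come from one level, B3LYP-D3(BJ)/def2-SVP in the gas phase; throughout this class two molecules become one.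

The electronic reaction energy of this step, -61.4 kcal/mol, becomes -56.3 kcal/mol with zero-point energy: the correction amounts to +5.1 kcal/mol.

The correction is a change in zero-point energy, the energy that every vibration keeps even at absolute zero: two molecules end as one, so free motion has turned into further vibrations, and the product side holds more zero-point energy.

Taking every class together, over 22,029 computed steps in which two molecules become one, none larger than 28 non-hydrogen atoms, the corrections have their median at +4.5 kcal/mol; +3.4 kcal/mol to +5.6 kcal/mol holds four in five; without a class to go by, the estimate is the electronic reaction energy plus 4.5 kcal/mol, give or take 1.1 kcal/mol. That count is mostly of cycloadditions, though, and a whole class of any kind can lie outside its margin.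

Set apart as this class, 277 counted steps show a median correction of +5.6 kcal/mol, with +5.1 kcal/mol to +6.2 kcal/mol for four in five; this step's own correction lies at the lower end of that range.

Knowing the class sharpens the estimate: add 5.6 kcal/mol to the electronic reaction energy of a further step to reach the one with zero-point energy, margin 0.6 kcal/mol, as far as that range reaches from the median; the two margins come from how far the corrections scatter; the error of the level itself is in neither.

On this step the coarser rule gives -56.9 kcal/mol against -56.3 kcal/mol computed: 0.6 kcal/mol apart, inside the coarser rule's margin of 1.1 kcal/mol.

The class's rule on this step: -61.4 kcal/mol plus 5.6 kcal/mol gives -55.8 kcal/mol, 0.5 kcal/mol from the computed -56.3 kcal/mol, inside the class's margin of 0.6 kcal/mol; the nearer estimate is the class's.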